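The forecaster could see the two structures, the product and the bonds that change. It could see no energy, no length and no bond order of the calculation. The step as drawn is `CO[B:5](OC)[CH2:1][C:6]#[CH:8].CC(=O)OC[CH:7]=[O:9]>>CO[B:5](OC)[O:9][C@H:7](COC(C)=O)[CH:8]=[C:6]=[CH2:1]`.

The step drawn here, read from left to right, is a propargylboration of an aldehyde, in which the far end of the triple bond takes the carbonyl carbon over a ring of six. Partner A is `[CH:8]#[C:6][CH2:1][B:5](OC)OC`, which bears C1, B5, C6 and C8, and partner B is `CC(=O)OC[CH:7]=[O:9]`, which bears C7 and O9.

What changes in the drawing? C8-C7 and B5-O9 form, and C1-B5 breaks. C6-C1 rises to a double bond, O9-C7 drops to a single bond, and C8-C6 goes from a triple to a double bond. In the product, C6 is doubly bonded to both C1 and C8, boron is bonded to O9 and keeps its two methoxy groups, and C7 carries the acetoxymethyl group.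

What should the barrier be? The forecaster reasoned that boron would act as a Lewis acid on O9 throughout. It reasoned that this pull on the carbonyl would make C7 electrophilic enough for the weakly nucleophilic alkyne terminus. The forecaster thought that the two methoxy groups would temper the Lewis acidity of boron and raise the barrier. The ester oxygen should make the carbonyl slightly more electrophilic and lower the barrier a little. The forecaster argued that a propargyl unit should be a poorer nucleophile than an allyl unit, because its electrons would have to come from a linear triple bond. The forecaster concluded that these effects should lead to one definite figure for the barrier.

What should the transition state look like? The forecaster expected an asynchronous cyclic transition state with a fairly developed boron-oxygen contact. It expected C8-C7 to be still long and far from its final length. It expected C1-B5 to have stretched from its resting length and to be only beginning to break. The forecaster concluded that the overall position would be central.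

How high is the climb? Unless something else is named, an energy here is an electronic energy at ωB97M-V/def2-TZVP on geometries from B3LYP-D3(BJ)/def2-SVP in the gas phase, and a barrier is counted from the separated molecules. Keeping the structures of the saddle point and of the minima on both sides as B3LYP-D3(BJ)/def2-SVP gave them, the barrier in electronic energy above the separated molecules in the gas phase is 2.1 kcal/mol at B3LYP-D3(BJ)/def2-SVP, 4.2 kcal/mol at PBE0-D3(BJ)/def2-TZVP, 10.6 kcal/mol at ωB97X-D/6-311+G(d,p) and 7.7 kcal/mol at ωB97M-V/def2-TZVP. The blind forecast of 19.0 kcal/mol for the barrier in electronic energy above the separated molecules at ωB97M-V/def2-TZVP//B3LYP-D3(BJ)/def2-SVP in the gas phase came out 11.3 kcal/mol too high.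

What lies between the two sides of the step? The calculation places a reaction energy of -47.1 kcal/mol in electronic energy between the separate, relaxed molecules of the two sides at ωB97M-V/def2-TZVP//B3LYP-D3(BJ)/def2-SVP in the gas phase there. The path has a single stage.

Which partner carries the cost of reaching the saddle point? The 35.6 kcal/mol of electronic energy to distort partner A, the 9.5 kcal/mol of electronic energy to distort partner B and the electronic interaction energy of -43.0 kcal/mol between them add up to the barrier of 2.1 kcal/mol in electronic energy above the separated molecules at B3LYP-D3(BJ)/def2-SVP in the gas phase. The electronic distortion energy of partner B at B3LYP-D3(BJ)/def2-SVP in the gas phase, 9.5 kcal/mol, is smaller than that of partner A, 35.6 kcal/mol.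

And with a continuum around the molecules? Going from the gas phase to the SMD (solvation model based on density) continuum model of toluene at B3LYP-D3(BJ)/def2-SVP, in electronic energy, raises the barrier, counted from the separated molecules, by 2.0 kcal/mol. Going from the gas phase to the SMD (solvation model based on density) continuum model of acetonitrile at B3LYP-D3(BJ)/def2-SVP, in electronic energy, raises the barrier, counted from the separated molecules, by 3.3 kcal/mol.

Which lengths does the saddle point have? For the new bond between the two carbons, the optimised structures have a C8-C7 distance of 1.52 Å at the product end of the path and a C8-C7 distance of 2.26 Å at the transition state. The forecast of 2.25 Å for C8-C7 came out 0.01 Å too short, which counts as a hit.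

For the bond that breaks, the path has a C1-B5 distance of 1.60 Å at the reactant end of the path and a C1-B5 distance of 1.74 Å at the transition state. The forecast of 1.75 Å for C1-B5 came out 0.01 Å too long, which counts as a hit.

The new contact between boron and oxygen stands at a B5-O9 distance of 1.60 Å, and the calculation has a B5-O9 distance of 1.37 Å at the product end of the path.

Next come the bond orders and charges. Bond orders are Wiberg bond orders in the IAO basis and charges are IAO charges, at B3LYP-D3(BJ)/def2-SVP. The saddle point has C8-C7 with a bond order of 0.26 at the transition state, B5-O9 with a bond order of 0.65 and C1-B5 with a bond order of 0.69. The other bonds of the ring have C6-C1 with a bond order of 1.23, C8-C6 with a bond order of 2.52 and O9-C7 with a bond order of 1.46. Between the partners, partner B has given up 0.10 e of charge at the transition state, and partner A has taken up 0.10 e of charge at the transition state.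

How far has each bond come? C8-C7 has covered 26% of the way to its product bond order at the transition state, and C1-B5 has covered 25% of the way to its product bond order. B5-O9 has covered 58% of the way to its product bond order. Along the path B5-O9 changes before C1-B5. The three forming and breaking bonds have made 36% of their change in bond order on average at the transition state. The blind forecast that the transition state would be central does not hold: the transition state is early.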